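On seeing `[H]/N=[CH:9]\[C:5](C(C)(C)O)=[CH:4]/[O:6]N>>CC(C)(O)[C:5]#[CH:4].[H]/N=[CH:9]\[O:6]N`, the forecaster thought of a single fragmentation through four centres. The drawn reactant, `[H]/N=[CH:9]\[C:5](=[CH:4]/[O:6]N)C(C)(C)O`, has the oxygen O6 of an aminooxy group on the alkene carbon C4. The double-bond partner of C4 is C5, which carries the imine carbon C9 and a carbon bearing a hydroxy group and two methyl groups. In the step, one bond forms and two break: C9-O6 is new, while C4-O6 and C5-C9 are lost. C5-C4 becomes the triple bond of the alkyne `[CH:4]#[C:5]C(C)(C)O`, and the second product, `[H]/N=[CH:9]\[O:6]N`, has O6 on the former imine carbon C9. At the transition state the reacting atoms C4, C5, C9 and O6 form a ring of four atoms.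

The forecaster reasoned that this formal elimination could not pass through a comfortable cyclic array of electrons. It judged such a shift of oxygen from one carbon to another to be costly. Bent angles at every ring atom were expected to add to that cost. The forecaster thought that some polar help might come from the electrophilic imine carbon, but it argued that this help would leave the step expensive. It concluded that the barrier should lie well above ordinary pericyclic values.

For the geometry, O6 was expected to stand roughly midway between C4 and C9. The forecaster reasoned that C4-O6 should be the longer of the two partial bonds because breaking the strong bond to the alkene carbon would be the demanding part. It also reasoned that the new bond to the electrophilic C9 would close readily. The forecaster concluded that the transition state should be central because bond breaking and bond forming would nearly balance and the product side would not lie strongly downhill.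

What follows is electronic energy at M06-2X/def2-TZVP on geometries from B3LYP-D3(BJ)/def2-SVP in the gas phase wherever nothing else is named, with each barrier counted from the minimum at the reactant end of the path. On the geometries optimised at B3LYP-D3(BJ)/def2-SVP, the saddle point's and those of the minima on both sides, the barrier in electronic energy above the minimum at the reactant end of the path in the gas phase comes to 85.3 kcal/mol at B3LYP-D3(BJ)/def2-SVP, 87.1 kcal/mol at ωB97M-V/def2-TZVP and 88.6 kcal/mol at M06-2X/def2-TZVP. The blind forecast of 58.0 kcal/mol for the barrier in electronic energy above the minimum at the reactant end of the path at M06-2X/def2-TZVP//B3LYP-D3(BJ)/def2-SVP in the gas phase was 30.6 kcal/mol too low. The step as a whole carries a 23.3 kcal/mol reaction energy in electronic energy between the minima at the two ends of the path at M06-2X/def2-TZVP//B3LYP-D3(BJ)/def2-SVP in the gas phase.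

The saddle point itself has a single imaginary frequency of 518i cm-1. C5-C9 makes up 45% of the stretching of the three forming and breaking bonds in the imaginary mode, C4-O6 makes up 31% of the stretching of the three forming and breaking bonds in the imaginary mode, and C9-O6 makes up 24% of the stretching of the three forming and breaking bonds in the imaginary mode. Next come the distances, beginning at the alkene carbon, where the optimised structures have a C4-O6 distance of 1.35 Å at the reactant end of the path and a C4-O6 distance of 1.94 Å at the transition state. The forecast of 1.95 Å for C4-O6 was 0.01 Å too long, which counts as a hit. On the other side of O6, the structures give a C9-O6 distance of 1.60 Å and a C9-O6 distance of 1.36 Å at the product end of the path. The blind forecast of 1.85 Å for C9-O6 at the transition state was 0.25 Å too long. The carbon-carbon bond of the ring shows a C5-C9 distance of 1.48 Å at the reactant end of the path and a C5-C9 distance of 1.77 Å at the transition state.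

The electronic side of the same structures comes next. By bond order is meant the Wiberg bond order in the IAO basis, by charge the IAO charge, at B3LYP-D3(BJ)/def2-SVP. C9 carries a charge of 0.05 e on C9 at the reactant end of the path and a charge of 0.19 e on C9 at the transition state, and C4 carries a charge of 0.07 e on C4 at the reactant end of the path and a charge of -0.08 e on C4 at the transition state. In the saddle point the calculation has a C9-O6 bond order of 0.65 and a C5-C4 bond order of 2.20. The bond order of C5-C9 at the transition state, 0.59, is larger than that of C4-O6, 0.37.

How far has each bond come at the saddle point? C9-O6 has made 62% of its change in bond order at the transition state, C5-C9 has made 44% of its change in bond order, and C4-O6 has made 66% of its change in bond order. C9-O6 is further along than C5-C9 at the transition state, and C4-O6 is further along than C5-C9 at the transition state. Along the path C4-O6 and C9-O6 change together, and the path runs in one stage. The three forming and breaking bonds have made 57% of their change in bond order on average at the transition state. The blind forecast that the transition state would be central holds: this is a central transition state.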